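`CO[Si](OC)(OC)[c:5]1[n:4][n:7][cH:3][n:6][n:10]1.[CH:1]#[CH:9]`

C5 of the ring carries the trimethoxysilyl group, attached through silicon, and C3 across the ring carries a hydrogen. The ring is six-membered, with four nitrogens and two carbons: N4 and N10 stand next to C5, N7 and N6 stand next to C3. The partner is the bare alkyne, with one hydrogen each on C1 and C9. As drawn: `CO[Si](OC)(OC)[c:5]1[n:4][n:7][cH:3][n:6][n:10]1.[CH:1]#[CH:9]>>CO[Si](OC)(OC)[C@@:5]12[N:4]=[N:7][C@@H:3]([N:6]=[N:10]1)[CH:9]=[CH:1]2`.

The step drawn here, read from left to right, is a Diels-Alder reaction of an azine with an alkyne.

Reading the two sides against each other, two bonds form: C5-C1 and C3-C9. In the product, N4-N7 and N10-N6 are drawn as double bonds, while C5-N4, C5-N10, N7-C3 and N6-C3 are drawn as single bonds. C1-C9 is drawn double there. C5 and C3 end up linked through three bridges, the two nitrogen pairs and the pair of former alkyne carbons.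

The saddle point and the minima on both sides were optimised at B3LYP-D3(BJ)/def2-SVP. Every other level below is a single point on those structures. Two questions are open for me. How high is the barrier at each level? And how far apart do the numbers stand from level to level, with the structures held fixed?

For these notes, energies are given in electronic energy at B3LYP-D3(BJ)/def2-SVP in the gas phase and a barrier is counted from the separated molecules, unless something else is named. Starting with the geometry's own level, the calculation gives a barrier of 8.5 kcal/mol at B3LYP-D3(BJ)/def2-SVP in the gas phase, in electronic energy, above the separated molecules. The first single point yields a barrier of 15.0 kcal/mol at B3LYP/6-31G(d)//B3LYP-D3(BJ)/def2-SVP in the gas phase, in electronic energy, above the separated molecules. Another single point returns a barrier of 8.4 kcal/mol at PBE0-D3(BJ)/def2-TZVP//B3LYP-D3(BJ)/def2-SVP in the gas phase, in electronic energy, above the separated molecules. The one after that comes to a barrier of 14.0 kcal/mol at M06-2X/def2-TZVP//B3LYP-D3(BJ)/def2-SVP in the gas phase, in electronic energy, above the separated molecules. Then comes a barrier of 16.7 kcal/mol at ωB97X-D/def2-TZVP//B3LYP-D3(BJ)/def2-SVP in the gas phase, in electronic energy, above the separated molecules. The series closes with a barrier of 14.3 kcal/mol at ωB97M-V/def2-TZVP//B3LYP-D3(BJ)/def2-SVP in the gas phase, in electronic energy, above the separated molecules.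

Now the whole step, from the two molecules to the product `CO[Si](OC)(OC)[C@]12C=C[C@H](N=N1)N=N2`. At the geometry's own level the step carries a reaction energy of -43.6 kcal/mol at B3LYP-D3(BJ)/def2-SVP in the gas phase, in electronic energy, between the separate, relaxed molecules of the two sides. The single points on those structures supply a reaction energy of -39.1 kcal/mol at B3LYP/6-31G(d)//B3LYP-D3(BJ)/def2-SVP in the gas phase, in electronic energy, between the separate, relaxed molecules of the two sides and a reaction energy of -49.0 kcal/mol at PBE0-D3(BJ)/def2-TZVP//B3LYP-D3(BJ)/def2-SVP in the gas phase, in electronic energy, between the separate, relaxed molecules of the two sides. Next stand a reaction energy of -39.8 kcal/mol at M06-2X/def2-TZVP//B3LYP-D3(BJ)/def2-SVP in the gas phase, in electronic energy, between the separate, relaxed molecules of the two sides and a reaction energy of -40.1 kcal/mol at ωB97X-D/def2-TZVP//B3LYP-D3(BJ)/def2-SVP in the gas phase, in electronic energy, between the separate, relaxed molecules of the two sides. The series ends with a reaction energy of -41.6 kcal/mol at ωB97M-V/def2-TZVP//B3LYP-D3(BJ)/def2-SVP in the gas phase, in electronic energy, between the separate, relaxed molecules of the two sides.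

Back to the barriers, to set each single point against the geometry's own level, in the same order as above. To begin, with B3LYP-D3(BJ)/def2-SVP as the reference, B3LYP/6-31G(d)//B3LYP-D3(BJ)/def2-SVP gives a barrier, counted from the separated molecules, that is 6.5 kcal/mol higher, in electronic energy in the gas phase. For the second single point, with B3LYP-D3(BJ)/def2-SVP as the reference, PBE0-D3(BJ)/def2-TZVP//B3LYP-D3(BJ)/def2-SVP moves the barrier, counted from the separated molecules, by no more than 0.1 kcal/mol, in electronic energy in the gas phase: the two values count as about the same. For the third, with B3LYP-D3(BJ)/def2-SVP as the reference, M06-2X/def2-TZVP//B3LYP-D3(BJ)/def2-SVP gives a barrier, counted from the separated molecules, that is 5.5 kcal/mol higher, in electronic energy in the gas phase. Then, with B3LYP-D3(BJ)/def2-SVP as the reference, ωB97X-D/def2-TZVP//B3LYP-D3(BJ)/def2-SVP gives a barrier, counted from the separated molecules, that is 8.2 kcal/mol higher, in electronic energy in the gas phase. To close the series, with B3LYP-D3(BJ)/def2-SVP as the reference, ωB97M-V/def2-TZVP//B3LYP-D3(BJ)/def2-SVP gives a barrier, counted from the separated molecules, that is 5.8 kcal/mol higher, in electronic energy in the gas phase.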